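A: Take the structures as drawn: `C[Si](C)(C)Cc1ccc(-[c:7]2[n:5][s:6][c:2](=O)[o:3]2)s1>>C[Si](C)(C)Cc1ccc([C:7]#[N+:5][S-:6])s1.O=[C:2]=[O:3]`. On the left, C7 carries a thiophene ring, and the other carbon next to that ring's sulfur bears a trimethylsilylmethyl group. C2 carries a carbonyl oxygen and is bonded to S6 and O3, while N5 links S6 to C7.

B: Which bonds have to change?

A: C7-O3 breaks and S6-C2 breaks. C2-O3 rises to a double bond in the carbon dioxide on the right. In the other product, C7-N5 is drawn as a triple bond, with a formal positive charge on N5 and a formal negative charge on S6. The thiophene ring and the silyl group are drawn alike on both sides.

B: The step drawn here, read from left to right, is a loss of carbon dioxide from a 1,3,4-oxathiazol-2-one to a nitrile sulfide.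

B: Where do the structures behind the energies come from?

A: The saddle point and the minima on both sides were optimised at B3LYP-D3(BJ)/def2-SVP, in the gas phase. Each other level here is a single point on those geometries.

B: Then three questions are open. How high is the barrier at the geometry's own level? What do the other two levels give? How far does each of them stand from the first?

A: Energies are given in electronic energy at B3LYP-D3(BJ)/def2-SVP in the gas phase, unless something else is named, and a barrier is counted from the reactant at its lowest located minimum. The calculation gives a barrier of 33.3 kcal/mol in electronic energy above the reactant at its lowest located minimum at B3LYP-D3(BJ)/def2-SVP in the gas phase.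

B: And the next level, with the basis set unchanged?

A: A single point on those geometries yields a barrier of 33.4 kcal/mol in electronic energy above the reactant at its lowest located minimum at B3LYP/def2-SVP//B3LYP-D3(BJ)/def2-SVP in the gas phase.

B: And the level with the other basis set?

A: The third level returns a barrier of 40.1 kcal/mol in electronic energy above the reactant at its lowest located minimum at PBE0-D3(BJ)/def2-TZVP//B3LYP-D3(BJ)/def2-SVP in the gas phase.

B: Now the two sides of the step as separate molecules. What lies between them?

A: The geometry's own level comes first, with a reaction energy of 13.4 kcal/mol in electronic energy between the separate, relaxed molecules of the two sides at B3LYP-D3(BJ)/def2-SVP in the gas phase. Next stands a reaction energy of 8.5 kcal/mol in electronic energy between the separate, relaxed molecules of the two sides at B3LYP/def2-SVP//B3LYP-D3(BJ)/def2-SVP in the gas phase. Then comes a reaction energy of 20.5 kcal/mol in electronic energy between the separate, relaxed molecules of the two sides at PBE0-D3(BJ)/def2-TZVP//B3LYP-D3(BJ)/def2-SVP in the gas phase.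

B: Back to the barrier, then, and to the shifts, in the order of levels we just took. What does the next level do?

A: Set against B3LYP-D3(BJ)/def2-SVP, B3LYP/def2-SVP//B3LYP-D3(BJ)/def2-SVP moves the barrier, counted from the reactant at its lowest located minimum, by 0.1 kcal/mol, which counts as about the same, both in electronic energy in the gas phase.

B: And the third level?

A: Set against B3LYP-D3(BJ)/def2-SVP, PBE0-D3(BJ)/def2-TZVP//B3LYP-D3(BJ)/def2-SVP raises the barrier, counted from the reactant at its lowest located minimum, by 6.8 kcal/mol, both in electronic energy in the gas phase.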